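Both reactions use the same alkene, `C=CSC`, and both add to it a chain of three atoms: carbon, nitrogen and sulfur. Here is the change, drawn for the substituted partner: `C1COC([C:5]#[N+:2][S-:8])O1.CS[CH:6]=[CH2:4]>>CS[C@@H:6]1[C:5](C2OCCO2)=[N:2][S:8][CH2:4]1`. The alkene carries a methyl group through sulfur on C6, and C4 is its bare methylene end. Two bonds form, C5-C6 and S8-C4, while C5-N2 drops from a triple to a double bond and C6-C4 drops to a single bond. The product in both reactions is a five-membered ring holding one nitrogen and one sulfur.

Only the group on C5 differs. One partner, `[CH:5]#[N+:2][S-:8]`, has a hydrogen there. The other, `[S-:8][N+:2]#[C:5]C1OCCO1`, has a 1,3-dioxolan-2-yl group, a ring of five atoms with two oxygens, and none of the bonds in that ring form or break. C5 gains a bond in this step, and the group stands directly on that atom. That leaves me with some plain questions. Does the swap move the barrier, and which way? Does it change how the two new bonds share the work? Does it reach as far as the end of the step?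

Before any energies, barriers are counted from the separated molecules; unless something else is named they are given in electronic energy, in the gas phase, at ωB97M-V/def2-TZVP//B3LYP-D3(BJ)/def2-SVP. For the swap itself, the calculation finds that going from the hydrogen member to the 1,3-dioxolan-2-yl member lowers the barrier in electronic energy above the separated molecules at ωB97M-V/def2-TZVP//B3LYP-D3(BJ)/def2-SVP in the gas phase by 2.4 kcal/mol, from 10.7 kcal/mol to 8.3 kcal/mol.

Now the transition states. The bond to look at is C5-C6, made at the carbon that carries the group, and then S8-C4, at the other end of the chain. Which of the two has come further, and does the group on C5 alter the answer? For the progress of each bond, the bond orders are of Wiberg's kind, in the IAO basis, at B3LYP-D3(BJ)/def2-SVP. Seen along the path, the transition state is early in both members. Taking the bonds one at a time, at the transition state of the hydrogen member, C5-C6 and S8-C4 are about equally far along. Setting the two members side by side, the two members are about the same in the mean share of their change in bond order that the two forming bonds have made, the share of its change in bond order that C5-C6 has made, the share of its change in bond order that S8-C4 has made and the synchronicity, all at the transition state.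

Where does each member end up once the ring has closed? In the calculation, the reaction energy in electronic energy between the separate, relaxed molecules of the two sides at ωB97M-V/def2-TZVP//B3LYP-D3(BJ)/def2-SVP in the gas phase for the hydrogen member, -52.3 kcal/mol, is higher than that for the 1,3-dioxolan-2-yl member, -53.7 kcal/mol.

How far does the effect on the barrier hang on the method? Here, the barrier in electronic energy above the separated molecules at B3LYP-D3(BJ)/def2-SVP in the gas phase for the 1,3-dioxolan-2-yl member, 2.9 kcal/mol, is lower than that for the hydrogen member, 5.9 kcal/mol.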